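`C[C@@H:3](C(F)(F)C(F)(F)F)/[CH:5]=[CH:8]\[CH:9]=[CH2:6]`

Two bonds to hydrogen carry this step: H3-C3 breaks and H3-C6 forms. In the reactant `C[C@@H:3](C(F)(F)C(F)(F)F)/[CH:5]=[CH:8]\[CH:9]=[CH2:6]`, H3 stands on C3, the carbon that also bears a methyl group and the pentafluoroethyl group. From C3 the chain runs through C5, C8 and C9 to the terminal methylene carbon C6, with double bonds drawn at C5-C8 and at C9-C6. The hydrogen therefore passes from one end of a chain of five carbon atoms to the other. The drawn double bonds have to move along with it. C3-C5 rises to a double bond and C8-C9 rises to a double bond, while C5-C8 drops to a single bond and C9-C6 drops to a single bond. The product `C/[C:3](C(F)(F)C(F)(F)F)=[CH:5]/[CH:8]=[CH:9]\[CH3:6]` is again a conjugated diene, now with C6 as a methyl carbon and with C3 as part of a double bond.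

The saddle point of this hydrogen shift and the minima on both sides were optimised at B3LYP-D3(BJ)/def2-SVP; every other level enters as a single point on those geometries. How high is the barrier, and how does the number differ when the level is changed? For what comes next, the level is B3LYP-D3(BJ)/def2-SVP in the gas phase and the energies are given in electronic energy, unless something else is named; a barrier is counted from the reactant at its lowest located minimum.

The shifts come before the barriers, with the levels taken by name. Set against B3LYP-D3(BJ)/def2-SVP, B3LYP/6-31G(d)//B3LYP-D3(BJ)/def2-SVP raises the barrier, counted from the reactant at its lowest located minimum, by 2.8 kcal/mol, both in electronic energy in the gas phase. With the dispersion-corrected level in the same basis set, set against B3LYP-D3(BJ)/def2-SVP, B3LYP-D3(BJ)/6-31G(d)//B3LYP-D3(BJ)/def2-SVP moves the barrier, counted from the reactant at its lowest located minimum, by 1.0 kcal/mol, which counts as about the same, both in electronic energy in the gas phase. Set against B3LYP-D3(BJ)/def2-SVP, M06-2X/6-31G(d)//B3LYP-D3(BJ)/def2-SVP raises the barrier, counted from the reactant at its lowest located minimum, by 2.3 kcal/mol, both in electronic energy in the gas phase. Set against B3LYP-D3(BJ)/def2-SVP, ωB97X-D/def2-TZVP//B3LYP-D3(BJ)/def2-SVP raises the barrier, counted from the reactant at its lowest located minimum, by 5.0 kcal/mol, both in electronic energy in the gas phase.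

The barriers themselves stand in the same order of levels. For the transfer of H3 the optimisation yields a barrier of 37.5 kcal/mol in electronic energy above the reactant at its lowest located minimum at B3LYP-D3(BJ)/def2-SVP in the gas phase. The single points then give a barrier of 40.3 kcal/mol in electronic energy above the reactant at its lowest located minimum at B3LYP/6-31G(d)//B3LYP-D3(BJ)/def2-SVP in the gas phase. Next stands a barrier of 38.5 kcal/mol in electronic energy above the reactant at its lowest located minimum at B3LYP-D3(BJ)/6-31G(d)//B3LYP-D3(BJ)/def2-SVP in the gas phase. The fourth entry is a barrier of 39.8 kcal/mol in electronic energy above the reactant at its lowest located minimum at M06-2X/6-31G(d)//B3LYP-D3(BJ)/def2-SVP in the gas phase. The list closes with a barrier of 42.5 kcal/mol in electronic energy above the reactant at its lowest located minimum at ωB97X-D/def2-TZVP//B3LYP-D3(BJ)/def2-SVP in the gas phase.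

What does each level make of the balance between the two dienes? The calculation finds a -2.1 kcal/mol reaction energy in electronic energy between the separate, relaxed molecules of the two sides at B3LYP-D3(BJ)/def2-SVP in the gas phase. Among the single points there is a -3.5 kcal/mol reaction energy in electronic energy between the separate, relaxed molecules of the two sides at B3LYP/6-31G(d)//B3LYP-D3(BJ)/def2-SVP in the gas phase. Then comes a -2.9 kcal/mol reaction energy in electronic energy between the separate, relaxed molecules of the two sides at B3LYP-D3(BJ)/6-31G(d)//B3LYP-D3(BJ)/def2-SVP in the gas phase. The next value is a -1.9 kcal/mol reaction energy in electronic energy between the separate, relaxed molecules of the two sides at M06-2X/6-31G(d)//B3LYP-D3(BJ)/def2-SVP in the gas phase. The remaining entry is a -0.4 kcal/mol reaction energy in electronic energy between the separate, relaxed molecules of the two sides at ωB97X-D/def2-TZVP//B3LYP-D3(BJ)/def2-SVP in the gas phase.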